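Notes to self on `O[CH:9]1N2[CH:7]=[CH:8][CH:1]21>>O[CH2:9]N1[CH:7]2[CH:8]=[C:1]12`. Start with what sits where in the reactant `O[CH:9]1N2[CH:7]=[CH:8][CH:1]21`. C9 carries the hydroxyl group and one hydrogen, and it is bonded to the nitrogen and to C1. C1 carries H1 and is bonded to the nitrogen, to C9 and to C8. C7 and C8 are the two alkene carbons; C7 is attached to the nitrogen, C8 to C1. So the nitrogen, C1 and C9 make a three-membered ring, and the nitrogen, C7, C8 and C1 make a four-membered ring sharing the nitrogen-C1 edge.

Now the product `O[CH2:9]N1[CH:7]2[CH:8]=[C:1]12`. C9 has left the ring system and hangs on the nitrogen as a hydroxymethyl group. To get there, C9-C1 breaks and C1-H1 breaks, while C9-H1 forms, so H1 moves from C1 to its former neighbour C9. In the same step C7-C1 forms, which ties C7, C8 and C1 into a three-membered carbon ring next to a second three-membered ring of the nitrogen, C7 and C1. The double bond is redrawn as well: C7-C8 drops to a single bond and C1-C8 rises to a double bond.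

The saddle point and the minima on both sides were optimised at B3LYP-D3(BJ)/def2-SVP; every other level is a single point on those structures. Questions to keep in mind: how high is the barrier for this step, what does each level make of it, and by how much does each differ from the geometry's own level?

Convention for everything below: unless something else is named, an energy here is an electronic energy at B3LYP-D3(BJ)/def2-SVP in the gas phase, and a barrier is counted from the minimum at the reactant end of the path.

For the barriers, with the saddle point and the minima on both sides kept as optimised at B3LYP-D3(BJ)/def2-SVP, the barrier in electronic energy above the minimum at the reactant end of the path in the gas phase comes to 64.4 kcal/mol at B3LYP-D3(BJ)/def2-SVP, 67.8 kcal/mol at M06-2X/def2-TZVP and 64.8 kcal/mol at ωB97M-V/def2-TZVP.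

Reaction energies, in the same order of levels. The geometry's own level gives a 45.4 kcal/mol reaction energy in electronic energy between the minima at the two ends of the path at B3LYP-D3(BJ)/def2-SVP in the gas phase. Next comes a 45.2 kcal/mol reaction energy in electronic energy between the minima at the two ends of the path at M06-2X/def2-TZVP//B3LYP-D3(BJ)/def2-SVP in the gas phase. The third value is a 45.8 kcal/mol reaction energy in electronic energy between the minima at the two ends of the path at ωB97M-V/def2-TZVP//B3LYP-D3(BJ)/def2-SVP in the gas phase.

Now the shifts in the barrier. Going from B3LYP-D3(BJ)/def2-SVP to M06-2X/def2-TZVP//B3LYP-D3(BJ)/def2-SVP, in electronic energy in the gas phase, raises the barrier, counted from the minimum at the reactant end of the path, by 3.4 kcal/mol. Going from B3LYP-D3(BJ)/def2-SVP to ωB97M-V/def2-TZVP//B3LYP-D3(BJ)/def2-SVP, in electronic energy in the gas phase, moves the barrier, counted from the minimum at the reactant end of the path, by 0.4 kcal/mol, which counts as about the same.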